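One molecule has a boron bonded to a nitrogen, the other a carbonyl group with a methylene group next to it: `[BH3-:5][NH3+:3].Clc1cccc(C[CH:1]=[O:6])c1>>[BH2:5][NH2:3].Clc1cccc(C[CH2:1][OH:6])c1`.

The step drawn here, read from left to right, is a transfer of two hydrogens from an amine borane to a carbonyl group.

What are the two molecules on the left? `[BH3-:5][NH3+:3]` is ammonia borane. B5 carries three hydrogens, among them H5, and a formal minus charge; N3 carries three hydrogens, among them H3, and a formal plus charge. `[O:6]=[CH:1]Cc1cccc(Cl)c1` is an aldehyde. C1 bears one hydrogen and is double-bonded to O6, and its methylene neighbour links it to a benzene ring with a chlorine meta to that link.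

What stands on the right? `[BH2:5][NH2:3]` is aminoborane, with two hydrogens on B5, two on N3 and no formal charges. `[OH:6][CH2:1]Cc1cccc(Cl)c1` is an alcohol, with two hydrogens on C1 and one on O6.

Which bonds are new, and which are gone? H3 passes from N3 to O6: H3-N3 breaks and H3-O6 forms. H5 passes from B5 to C1: B5-H5 breaks and H5-C1 forms. C1-O6 drops to a single bond.

How many neighbours does each reacting atom have? B5 and N3 each have four on the left and three on the right. C1 has three on the left and four on the right. O6 has one on the left and two on the right.

The geometries come from B3LYP-D3(BJ)/def2-SVP and stay the same at both levels; the comparison is of electronic energies in the gas phase; reaction energies are differences between the separate, relaxed molecules of the two sides. This step's reaction energy is -27.9 kcal/mol at M06-2X/def2-TZVP and -25.4 kcal/mol at ωB97M-V/def2-TZVP, a shift of +2.5 kcal/mol. Among the 296 steps counted for this class, the median shift is +2.3 kcal/mol, with eight of ten between +2.0 kcal/mol and +2.7 kcal/mol; this step is among those counted and lies inside that span. As to a further step of the class, its reaction energy at M06-2X/def2-TZVP plus 2.3 kcal/mol stands for the one at ωB97M-V/def2-TZVP, allowing 0.4 kcal/mol, that span's farthest reach from its median; what the margin covers is the shift's spread among the counted steps, not the error of either level. Worked on this step, -27.9 kcal/mol plus 2.3 kcal/mol makes -25.6 kcal/mol; the calculation at ωB97M-V/def2-TZVP has -25.4 kcal/mol, 0.2 kcal/mol away, inside the margin.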